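Looking at `C[N:4]=[N+:8]=[N-:5].C[C:9]#[C:2]c1ccc(Br)cc1>>C[n:4]1[n:8][n:5][c:2](-c2ccc(Br)cc2)[c:9]1C`, how high is the barrier, and what does the transition state look like?

Seeing these structures, the forecaster thought that the linear azide and the linear alkyne would both have to bend on the way to any new bond. As drawn, from left to right, this step is a 1,3-dipolar cycloaddition of an azide to an alkyne.

Let us read the drawing slowly, atom by atom. Partner A is `C[N:4]=[N+:8]=[N-:5]`, which bears N4, N5 and N8, and partner B is `C[C:9]#[C:2]c1ccc(Br)cc1`, which bears C2 and C9. In partner A, N4 carries the methyl group, N8 is the middle nitrogen and N5 is the terminal one. In partner B, C2 carries the bromophenyl ring and C9 carries the methyl group. Two bonds form, N4-C9 and N5-C2, and they close a five-membered ring made of N4, N8, N5, C2 and C9. The methyl-bearing nitrogen is therefore joined to the methyl-bearing carbon, and the terminal nitrogen to the carbon with the ring on it.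

With that drawing in mind, take the barrier. The forecaster reasoned that the bending of both fragments would cost energy. It expected a large frontier orbital gap between this azide and this alkyne. It thought that the methyl group on C9 would press against the methyl group on N4, and it concluded that this orientation would be the slightly harder of the two. The forecaster concluded with a single figure for the electronic barrier above the complex of the two partners.

Next come the two forming bonds. The forecaster mistook N5 for the more nucleophilic end of the dipole, which in an azide is the substituted nitrogen, here N4. It expected the aryl group on C2 to stabilise developing charge. It thought that N4-C9 would form between the more substituted termini, and it concluded that N5-C2 should be the shorter of the two at the transition state. Both should stay longer than finished single bonds.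

That leaves the look of the transition state. The forecaster reasoned that a strongly exothermic step should reach its saddle point early in bond formation. It reasoned that the bending of both linear fragments should keep the geometry intermediate, and it concluded that the transition state would be central.

Now we can open the calculation and go through it item by item, starting with the geometry. The optimised saddle point has a single imaginary frequency of 388i cm-1, and its reacting atoms form a ring of five atoms. Between the methyl-bearing atoms we find N4-C9 measuring 2.20 Å at the transition state. The forecast of 2.30 Å for N4-C9 turned out 0.10 Å too long, which counts as a hit. At the other end of the ring, the optimised structure has N5-C2 measuring 2.21 Å. The forecast of 2.20 Å for N5-C2 turned out 0.01 Å too short, which counts as a hit. Side by side, N4-C9 at the transition state, 2.20 Å, and N5-C2, 2.21 Å, are about the same. For scale, the closed ring has N4-C9 measuring 1.36 Å at the product end of the path and N5-C2 measuring 1.37 Å.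

Now watch the atoms move across the saddle point. N4-C9 makes up 40% of the stretching of the two forming bonds in the imaginary mode, while N5-C2 makes up 60% of the stretching of the two forming bonds in the imaginary mode. Over the whole path, along the path the bonds change in one stage.

How far have the bonds come at this point? To answer that we need bond orders. The bond orders are of Wiberg's kind, in the IAO basis and the charges are IAO charges, at B3LYP-D3(BJ)/def2-SVP. The two new contacts carry N4-C9 with a bond order of 0.26 at the transition state and N5-C2 with a bond order of 0.28. Inside the two partners, the calculation has N4-N8 with a bond order of 1.46, N8-N5 with a bond order of 2.12 and C9-C2 with a bond order of 2.42. N5-C2 and N4-C9 are about equally far along at the transition state, with a synchronicity of 0.99 at the transition state. The two forming bonds have made 21% of their change in bond order on average at the transition state. The blind forecast that the transition state would be central does not hold: the saddle point is early.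

Only now do we turn to energies. Energies are given in electronic energy at ωB97M-V/def2-TZVP//B3LYP-D3(BJ)/def2-SVP in the gas phase and a barrier is counted from the complex of the two partners, unless something else is named. Across the whole step, the calculation gives a reaction energy of -69.6 kcal/mol in electronic energy between the minima at the two ends of the path at ωB97M-V/def2-TZVP//B3LYP-D3(BJ)/def2-SVP in the gas phase.

How much does a surrounding continuum move the climb? The barrier, counted from the complex of the two partners, moves by 0.9 kcal/mol on the way from the gas phase into the SMD (solvation model based on density) continuum model of acetonitrile, at B3LYP-D3(BJ)/def2-SVP, in electronic energy: the two values count as about the same. For the other medium, the barrier, counted from the complex of the two partners, moves by 0.6 kcal/mol on the way from the gas phase into the SMD (solvation model based on density) continuum model of toluene, at B3LYP-D3(BJ)/def2-SVP, in electronic energy: the two values count as about the same.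

That brings us back to your question about the height, which we can follow across the functionals. With the saddle point and the minima on both sides kept as optimised at B3LYP-D3(BJ)/def2-SVP, the barrier in electronic energy above the complex of the two partners in the gas phase comes to 22.8 kcal/mol at B3LYP-D3(BJ)/def2-SVP, 25.0 kcal/mol at B3LYP-D3(BJ)/def2-TZVP, 28.8 kcal/mol at M06-2X/def2-TZVP, 24.3 kcal/mol at PBE0-D3(BJ)/def2-TZVP and 26.4 kcal/mol at ωB97M-V/def2-TZVP. The blind forecast of 28.0 kcal/mol for the barrier in electronic energy above the complex of the two partners at ωB97M-V/def2-TZVP//B3LYP-D3(BJ)/def2-SVP in the gas phase turned out 1.6 kcal/mol too high, which counts as a hit.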